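`CC(=O)O/[CH:5]=[CH:2]/[CH:3]=[CH2:9].C[N:7]=[O:1]>>CC(=O)O[C@H:5]1[CH:2]=[CH:3][CH2:9][O:1][N:7]1C`

`[CH2:5]=[CH:2][CH:3]=[CH2:9].C[N:7]=[O:1]>>C[N:7]1[CH2:5][CH:2]=[CH:3][CH2:9][O:1]1`

Taken from left to right as drawn, the one reaction is a hetero-Diels-Alder reaction of a diene with a heterodienophile and so is the other.

Same in both reactions: the partner nitrosomethane on the left-hand side, with its methyl group on N7 and a double bond between N7 and O1. Beside it stands a chain of four carbons, C5, C2, C3, C9, drawn with double bonds at both ends. In the hydrogen member that chain is plain butadiene. In the acetoxy member it carries an acetoxy group, attached through its ester oxygen. Each right-hand side is one molecule, a ring of six atoms: C5, C2, C3, C9, O1, N7. New there are C5-N7 and C9-O1. Gone are the double bonds of the left-hand side: C5-C2, C3-C9 and N7-O1 each drops to a single bond. C2-C3 rises to a double bond. Note for later: the one changed group is on C5, where the acetoxy member has the acetoxy group and the hydrogen member has a hydrogen. That puts it directly on an atom whose bonds change, on both sides. On the left, C5 is the chain end bonded to C2. On the right, C5 is the ring carbon between C2 and N7, and C9 stands three ring bonds away through C2 and C3.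

Reactants and products keep the structures optimised at B3LYP-D3(BJ)/def2-SVP, where their harmonic frequencies are computed as well; which member has the lower, that is the more negative, reaction energy is said only for differences above 1.0 kcal/mol; what is compared throughout is the reaction energy at B3LYP-D3(BJ)/def2-SVP in the gas phase; one definition serves both members: right-hand side less left-hand side, taken between the separate, relaxed molecules of the two sides; the conditions behind a free energy are an ideal gas at 1 atm for each molecule, and 298.15 K; a product that is one molecule has less free motion than the two reactants had, and only the free energy counts that loss of entropy.

The acetoxy member has a reaction energy of -38.0 kcal/mol in electronic energy, the hydrogen member one of -36.1 kcal/mol; the two differ by 1.9 kcal/mol, with the acetoxy member the lower.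

The acetoxy member's reaction energy in free energy amounts to -18.3 kcal/mol, the hydrogen member's to -17.4 kcal/mol, 0.9 kcal/mol from each other: no lower member is named.

Subtracting the acetoxy member's reaction energy from the hydrogen member's gives the energy of a formal exchange: the hydrogen member's reaction forwards, the acetoxy member's backwards.

Between electronic energy and free energy the shifts in reaction energy are +19.7 kcal/mol for the acetoxy member, +18.7 kcal/mol for the hydrogen member: the difference goes from +1.9 kcal/mol to +0.9 kcal/mol, a change of 1.0 kcal/mol.

In this class, where 479 pairs of 470 reactions are counted, a pair's difference changes by a median of 0.3 kcal/mol, against 18.9 kcal/mol for a reaction energy alone, both as sizes; in eight pairs out of ten the change is 0.7 kcal/mol or less; a lower member is named in electronic energy in 337 pairs; in free energy that member stays lower in 317, gives way in none, and the call is too close in 20; this pair was itself counted.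

On a further pair from this class, take the difference in free energy to be its value in electronic energy: within 0.7 kcal/mol of that value eight times out of ten; in 317 of the 337 ranked pairs the lower member stays the same; single reaction energies are shifted at least twice as much, 18.9 kcal/mol against 0.3 kcal/mol in the median; agreement between the two settings is counted; the accuracy of the harmonic treatment is a separate matter.

This pair's own difference changes by 1.0 kcal/mol between the two settings, outside the rule's 0.7 kcal/mol; the ranking that can be given in electronic energy, with the acetoxy member lower, is too close to call in free energy.

How often such an estimate holds was counted on some computed cases of the class; for further cases it may hold less often.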